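Notes for later: forecast first, calculation second. The forecaster saw the structures, the bonds that change, the level, the medium and the question asked, and it saw no number of the calculation: no energy, no distance, no bond order.

The step as drawn: `C1COC([C:3](C2OCCO2)=[O+:7][O-:2])O1.[OH2:4]>>C1COC([C:3](C2OCCO2)([O:7][OH:2])[OH:4])O1`.

As drawn, from left to right, this step is a gas-phase addition of the O-H bond of a single water or alcohol molecule across a carbonyl oxide.

Partner A is `[O-:2][O+:7]=[C:3](C1OCCO1)C1OCCO1`, which bears O2, C3 and O7, and partner B is `[OH2:4]`, which bears O4 and H4.

Reading the left side: C3 carries two five-membered rings, each joined through a ring carbon that bears two ring oxygens. C3 is double-bonded to O7, which carries the formal positive charge, and O7 is joined to O2, which carries the formal negative charge. On the right side C3 has four single bonds, to O7, to O4 and to the two rings, and O2 now carries the former H4. Two bonds form, C3-O4 and O2-H4, and O4-H4 breaks. C3-O7 drops to a single bond.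

The forecaster pictured C3 as the electrophilic carbon and O2 as the basic end. It reasoned that the two ring carbons on C3 should pull electron density away inductively, and that this should make the attack by O4 easier. The forecaster argued that a disubstituted C3 would be harder for the water to reach, and that this should raise the barrier. The forecaster thought that the ring oxygens could also bind the water in the complex of the partners, and that this should add to the height to be climbed. The forecaster concluded that the pull on C3 should leave the barrier somewhat below that of a plain dialkyl case.

For the geometry, the forecaster assumed that the transfer of H4 would run synchronously with partial bonding at C3. C3-O4 was expected to be inside a van der Waals contact but well beyond a full bond. O4-H4 should be stretched only modestly, with H4 partly transferred. The forecaster concluded that the transition state would be central, roughly midway along the path.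

Now the calculation. The path has a single stage, and the transition state has a single imaginary frequency of 356i cm-1.

Orbitals come up next. The calculation places the HOMO of partner B at -7.9 eV at B3LYP-D3(BJ)/def2-SVP and the LUMO of partner A at -2.4 eV at B3LYP-D3(BJ)/def2-SVP. The gap from the HOMO of partner B to the LUMO of partner A at B3LYP-D3(BJ)/def2-SVP, 5.6 eV, is smaller than the gap from the HOMO of partner A to the LUMO of partner B at B3LYP-D3(BJ)/def2-SVP, 7.6 eV.

On to energies. Barriers are counted from the complex of the two partners; unless something else is named they are given in electronic energy, in the gas phase, at ωB97M-V/def2-TZVP//B3LYP-D3(BJ)/def2-SVP. The climb comes out as a barrier of 6.3 kcal/mol in electronic energy above the complex of the two partners at ωB97M-V/def2-TZVP//B3LYP-D3(BJ)/def2-SVP in the gas phase. The blind forecast of 11.0 kcal/mol for the barrier in electronic energy above the complex of the two partners at ωB97M-V/def2-TZVP//B3LYP-D3(BJ)/def2-SVP in the gas phase lies 4.7 kcal/mol over the calculated value. Across the whole step, the calculation has a reaction energy of -39.6 kcal/mol in electronic energy between the minima at the two ends of the path at ωB97M-V/def2-TZVP//B3LYP-D3(BJ)/def2-SVP in the gas phase.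

Then the distances, one bond at a time. For the bond being made at C3, the reference is C3-O4 at 1.40 Å at the product end of the path, set against C3-O4 at 2.01 Å at the transition state. The forecast of 1.85 Å for C3-O4 is 0.16 Å shorter than the calculated value.

On the water side, the starting value is O4-H4 at 0.98 Å at the reactant end of the path, set against O4-H4 at 1.06 Å at the transition state. The forecast of 1.12 Å for O4-H4 is 0.06 Å longer than the calculated value and counts as a hit.

The bond that reaches O2 has O2-H4 at 1.49 Å, and its reference is O2-H4 at 0.98 Å at the product end of the path.

Bond orders and charges are the remaining evidence, and the charges are IAO charges and the bond orders are of Wiberg's kind, in the IAO basis, at B3LYP-D3(BJ)/def2-SVP. The optimised structure has a C3-O4 bond order of 0.34 at the transition state, along with an O2-H4 bond order of 0.25 and an O4-H4 bond order of 0.63. For the bond between C3 and O7, the computed value is a C3-O7 bond order of 1.38.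

As for charge, partner B has given up 0.06 e of charge at the transition state, and partner A has taken up 0.06 e of charge at the transition state.

The motion over the barrier top is worth a note of its own. Of the stretching of the three forming and breaking bonds in the imaginary mode, O2-H4 makes up 58%. Of the stretching of the three forming and breaking bonds in the imaginary mode, C3-O4 makes up 30%.

The two bonds to H4 get a line of their own as well: along the path O2-H4 and O4-H4 change together, and O2-H4 and O4-H4 are about equally far along at the transition state.

How far has each bond come? C3-O4 stands at 34% of its change in bond order at the transition state, O2-H4 stands at 25% of its change in bond order, and O4-H4 stands at 24% of its change in bond order. On average the three forming and breaking bonds stand at 28% of their change in bond order.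

The blind forecast that the transition state would be central does not hold: this is an early transition state.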